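The forecaster could see the two drawn structures, the list of bonds that change, and the method to be used. It could see no energy, no distance and no bond order. The reactant is `NO[C@H](O)C(=O)O`, written with labels as `N[O:9][C@H:7](O)[C:1](O)=[O:8]`. The carbon C7 carries a hydrogen, a hydroxyl group and the aminooxy oxygen O9, and it is joined to the acid carbon C1, which carries its own hydroxyl group and the doubly bonded oxygen O8. The product is `NO[C@@]1(O)O[C@H]1O`, with labels `N[O:9][C@@:1]1(O)[O:8][C@H:7]1O`. In it C1, O8 and C7 make up a ring of three atoms, and the aminooxy group now stands on C1. Reading one structure against the other gives the changes. C7-O9 breaks. C1-O9 forms, so the aminooxy group moves from one carbon to its neighbour. C7-O8 forms and closes the small ring. C1-O8 drops to a single bond. No atom leaves the molecule.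

From these structures the forecaster reasoned toward a barrier. It thought that the hydroxyl group on C1 should leave this carbon a poor partner for an incoming oxygen. The hydroxyl group on C7 was expected to steady some positive character there while O9 departs, and the nitrogen on O9 was expected to help the departure somewhat. The forecaster judged that neither effect would push the rearrangement along. The product, a small ring carrying three oxygen substituents, should in the forecaster's view lie above the reactant in energy. A rearrangement that changes several bonds at once within a small cycle of heavy atoms was expected to cost a great deal of energy. The forecaster inferred that a transition state leading to a product of high energy should look like that product. The forecaster pictured the new bond from O9 to C1 as already forming but still stretched, and it pictured the old bond from O9 to C7 as lengthened but still within reach.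

The geometry of the saddle point comes next. The four reacting atoms C1, O8, C7 and O9 form a ring there, and the structure has a single imaginary frequency of 404i cm-1. The question about the migrating oxygen is how close it stands to its new carbon. The optimised structure has C1-O9 at 1.47 Å at the transition state, against C1-O9 at 1.39 Å at the product end of the path. The blind forecast of 1.95 Å for C1-O9 at the transition state is 0.48 Å longer than the calculated value. The old bond of the same oxygen starts from C7-O9 at 1.43 Å at the reactant end of the path, and the saddle point shows C7-O9 at 2.43 Å at the transition state. On this distance, the forecast of 2.05 Å for C7-O9 is 0.38 Å shorter than the calculated value. The ring closure remains, with C7-O8 at 2.14 Å and C7-O8 at 1.46 Å at the product end of the path.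

How far each bond has come is counted in bond orders; charges are IAO charges and bond orders are Wiberg bond orders in the IAO basis, at B3LYP-D3(BJ)/def2-SVP. For the departing bond, C7-O9 has made 92% of its change in bond order at the transition state. For the arriving bond, C1-O9 has made 83% of its change in bond order. For the closure of the small ring, C7-O8 has made 33% of its change in bond order. In the motion across the saddle point, of the stretching of the three forming and breaking bonds in the imaginary mode, C7-O8 makes up 75%. As for the sequence, along the path C7-O8 lags behind C7-O9, and along the path C7-O8 lags behind C1-O9. Over all of them, the three forming and breaking bonds have made 69% of their change in bond order on average at the transition state. Concerning the place of the saddle point on the path: the blind forecast that the transition state would be late holds: this is a late transition state.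

The energies come after the geometry. By convention, barriers are counted from the minimum at the reactant end of the path; unless something else is named they are given in electronic energy, in the gas phase, at ωB97M-V/def2-TZVP//B3LYP-D3(BJ)/def2-SVP. The two ends of the path are separated by a reaction energy of 28.9 kcal/mol in electronic energy between the minima at the two ends of the path at ωB97M-V/def2-TZVP//B3LYP-D3(BJ)/def2-SVP in the gas phase. The climb to the saddle point comes out as a barrier of 61.0 kcal/mol in electronic energy above the minimum at the reactant end of the path at ωB97M-V/def2-TZVP//B3LYP-D3(BJ)/def2-SVP in the gas phase. The blind forecast of 55.0 kcal/mol for the barrier in electronic energy above the minimum at the reactant end of the path at ωB97M-V/def2-TZVP//B3LYP-D3(BJ)/def2-SVP in the gas phase lies 6.0 kcal/mol under the calculated value.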